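`CC[C:5]#[N+:8][CH2-:7].N#C[C:9]#[C:4]C#N`

Two bonds have to be made in this step, C5-C9 and C7-C4, and no bond is lost outright. The reactants are `CC[C:5]#[N+:8][CH2-:7]` and `N#C[C:9]#[C:4]C#N`. In the first, C5 carries the ethyl group and is drawn with a triple bond to the positively charged N8, which in turn holds the methylene carbon C7 with its formal negative charge. In the second, C9 and C4 share a triple bond and each bears a cyano group. The product `CC[C:5]1=[N:8][CH2:7][C:4](C#N)=[C:9]1C#N` is a five-membered ring. In the drawing, C5-N8 drops to a double bond and C9-C4 drops to a double bond. At the saddle point the reacting atoms form a ring of five atoms.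

How high does this saddle point lie, and how does the answer depend on what is being counted? One convention comes before any value: energies are given in electronic energy at ωB97M-V/def2-TZVP//B3LYP-D3(BJ)/def2-SVP in the gas phase, unless something else is named, and a barrier is counted from the separated molecules. Under it the calculation finds a -5.1 kcal/mol barrier in electronic energy above the separated molecules at ωB97M-V/def2-TZVP//B3LYP-D3(BJ)/def2-SVP in the gas phase.

The kind of energy is varied next. Zero-point energy is the vibrational energy that a molecule keeps even in its lowest quantum state. With that term included, the same saddle point has a -4.4 kcal/mol barrier in electronic energy with zero-point energy above the separated molecules at ωB97M-V/def2-TZVP//B3LYP-D3(BJ)/def2-SVP in the gas phase. The thermal terms then lead to a -4.7 kcal/mol barrier in enthalpy above the separated molecules at ωB97M-V/def2-TZVP//B3LYP-D3(BJ)/def2-SVP in the gas phase. What happens on the way to free energy? As computed, going from electronic energy to free energy (harmonic, 1 atm) at B3LYP-D3(BJ)/def2-SVP in the gas phase raises the barrier, counted from the separated molecules, by 10.1 kcal/mol. The result is a 5.1 kcal/mol barrier in free energy (harmonic, 1 atm) above the separated molecules at ωB97M-V/def2-TZVP//B3LYP-D3(BJ)/def2-SVP in the gas phase. A different handling of the low modes yields a 6.1 kcal/mol barrier in free energy (low modes after Grimme, 1 atm) above the separated molecules at ωB97M-V/def2-TZVP//B3LYP-D3(BJ)/def2-SVP in the gas phase. The standard state is a further choice, and with it the optimised structures carry a 4.2 kcal/mol barrier in free energy (low modes after Grimme, 1 M) above the separated molecules at ωB97M-V/def2-TZVP//B3LYP-D3(BJ)/def2-SVP in the gas phase.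

What do other levels give for the same geometries? Side by side, keeping the structures of the saddle point and of the minima on both sides as B3LYP-D3(BJ)/def2-SVP gave them, the barrier in electronic energy above the separated molecules in the gas phase is -8.1 kcal/mol at B3LYP-D3(BJ)/def2-SVP, -3.1 kcal/mol at B3LYP/6-31G(d), -9.3 kcal/mol at B3LYP-D3(BJ)/6-31G(d), -5.3 kcal/mol at ωB97X-D/6-311+G(d,p) and -5.1 kcal/mol at ωB97M-V/def2-TZVP. Each single-point level can then be referred to the level of the geometry. For the plain functional, set against B3LYP-D3(BJ)/def2-SVP, B3LYP/6-31G(d)//B3LYP-D3(BJ)/def2-SVP raises the barrier, counted from the separated molecules, by 5.0 kcal/mol, both in electronic energy in the gas phase. With the same functional and its correction in the other basis, set against B3LYP-D3(BJ)/def2-SVP, B3LYP-D3(BJ)/6-31G(d)//B3LYP-D3(BJ)/def2-SVP lowers the barrier, counted from the separated molecules, by 1.2 kcal/mol, both in electronic energy in the gas phase. For the range-separated functional, set against B3LYP-D3(BJ)/def2-SVP, ωB97X-D/6-311+G(d,p)//B3LYP-D3(BJ)/def2-SVP raises the barrier, counted from the separated molecules, by 2.8 kcal/mol, both in electronic energy in the gas phase.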